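Notes to self on this step: `C1[N:4](Cc2ccc(OC)c(OC)c2)CNC(=N1)SCc1ccc(cc1)Cl.C=C[CH2:5][Br:1]>>C=C[CH2:5][N@@+:4]1(Cc2ccc(OC)c(OC)c2)CN=C(SCc2ccc(Cl)cc2)NC1.[Br-:1]`. Reading the drawing, N4 is a ring nitrogen with three carbon neighbours: two ring methylene carbons and the methylene of a benzyl group with two methoxy groups on its ring. Each of those ring methylenes links N4 to a further ring nitrogen. Sulfur, with its chlorobenzyl group, sits on the ring carbon between those two nitrogens. C5 is a methylene carbon carrying Br1 and a vinyl group. In the product, N4 carries four carbons and a formal positive charge, and Br1 is a separate bromide ion.

In kind, the step is a halide displacement at carbon by a tertiary amine.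

N4-C5 forms and C5-Br1 breaks. Open questions: how long are these two bonds at the transition state, what are their bond orders, which partner gives up charge, and how high is the barrier?

Lengths come first. For scale, the two outer pictures have a C5-Br1 separation of 1.96 Å at the reactant end of the path and N4-C5 measuring 1.52 Å at the product end of the path. Between those pictures come 1.99 Å for N4-C5 and 2.56 Å for C5-Br1 in the transition state.

A note on terms: bond orders (Wiberg) and charges come from GFN2-xTB. The two bonds in the calculation carry an N4-C5 bond order of 0.33 at the transition state and a C5-Br1 bond order of 0.46.

Which partner supplies the electrons? On charge, the substrate has given up charge at the transition state, and the allyl bromide has taken up charge at the saddle point.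

That leaves the height of the step.

Behind the geometries and energies stands OrbMol v2, a neural network potential. For the energy, the measure is gas-phase electronic energy, from the separated molecules, save where noted. In the calculation, this step has a barrier of 20.5 kcal/mol. The path was followed from one initial conformer. The potential imitates ωB97M-V/def2-TZVPD.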